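`C[C:4]#[N+:8][N-:5][C:2](C(F)(F)F)=[CH2:9]`

A methyl group sits on C4, the carbon of the formal triple bond to the positively charged N8. N8 is joined to N5, which carries the formal negative charge, and N5 is joined to C2. C2 bears the trifluoromethyl group and is doubly bonded to the methylene end, C9. The reaction as drawn is `C[C:4]#[N+:8][N-:5][C:2](C(F)(F)F)=[CH2:9]>>C[C:4]1=[N:8][N:5]=[C:2](C(F)(F)F)[CH2:9]1`. As drawn, from left to right, this step is a 1,5-electrocyclisation of an N-vinyl nitrile imine. One new bond, C4-C9, forms. N5-C2 rises to a double bond, C4-N8 drops to a double bond, and C2-C9 drops to a single bond. The product as drawn holds a five-membered ring.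

How high is the saddle point on the way to this ring? How does that height change with the kind of energy quoted, and with the point from which it is counted? Where does the step end?

Throughout, energies are given in electronic energy at ωB97M-V/def2-TZVP//B3LYP-D3(BJ)/def2-SVP in the gas phase, unless something else is named, and a barrier is counted from the reactant at its lowest located minimum. The calculation gives a barrier in electronic energy above the reactant at its lowest located minimum at ωB97M-V/def2-TZVP//B3LYP-D3(BJ)/def2-SVP in the gas phase that comes to 17.1 kcal/mol for this step. Zero-point energy is the vibrational energy that a molecule keeps even in its lowest vibrational state. With this term included, the step has a barrier in electronic energy with zero-point energy above the reactant at its lowest located minimum at ωB97M-V/def2-TZVP//B3LYP-D3(BJ)/def2-SVP in the gas phase that comes to 16.5 kcal/mol. Taken as a shift, going from electronic energy to electronic energy with zero-point energy at B3LYP-D3(BJ)/def2-SVP in the gas phase moves the barrier, counted from the reactant at its lowest located minimum, by 0.6 kcal/mol, which counts as about the same. Enthalpy comes next, with a barrier in enthalpy above the reactant at its lowest located minimum at ωB97M-V/def2-TZVP//B3LYP-D3(BJ)/def2-SVP in the gas phase that comes to 15.7 kcal/mol. Going from electronic energy to enthalpy at B3LYP-D3(BJ)/def2-SVP in the gas phase lowers the barrier, counted from the reactant at its lowest located minimum, by 1.4 kcal/mol. Free energy brings a barrier in free energy (harmonic, 1 atm) above the reactant at its lowest located minimum at ωB97M-V/def2-TZVP//B3LYP-D3(BJ)/def2-SVP in the gas phase that comes to 17.9 kcal/mol. Treating the low modes after Grimme leaves a barrier in free energy (low modes after Grimme, 1 atm) above the reactant at its lowest located minimum at ωB97M-V/def2-TZVP//B3LYP-D3(BJ)/def2-SVP in the gas phase that comes to 17.3 kcal/mol. Turning to the other standard state, the harmonic treatment has a barrier in free energy (harmonic, 1 M) above the reactant at its lowest located minimum at ωB97M-V/def2-TZVP//B3LYP-D3(BJ)/def2-SVP in the gas phase that comes to 17.9 kcal/mol. The treatment after Grimme there has a barrier in free energy (low modes after Grimme, 1 M) above the reactant at its lowest located minimum at ωB97M-V/def2-TZVP//B3LYP-D3(BJ)/def2-SVP in the gas phase that comes to 17.3 kcal/mol.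

The zero of the count remains to be examined. This step has one reactant molecule, and the minimum at the reactant end of the path is a starting point of its own. The step has a barrier in electronic energy above the minimum at the reactant end of the path at ωB97M-V/def2-TZVP//B3LYP-D3(BJ)/def2-SVP in the gas phase that comes to 17.1 kcal/mol.

The path ends at the ring. This step has a reaction energy in electronic energy between the minima at the two ends of the path at B3LYP-D3(BJ)/def2-SVP in the gas phase that comes to -36.0 kcal/mol. It also has a reaction energy in electronic energy between the minima at the two ends of the path at ωB97M-V/def2-TZVP//B3LYP-D3(BJ)/def2-SVP in the gas phase that comes to -46.6 kcal/mol.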